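The bonds to be made and broken are named by the atom labels of the reaction `[CH3:7][OH:1].COC[C:3](C)=[O:5]>>[CH2:7]=[O:1].COC[C@H:3](C)[OH:5]`. As drawn, from left to right, this step is an uncatalysed transfer of two hydrogens from an alcohol to a carbonyl group. The alcohol is methanol, `[CH3:7][OH:1]`: its carbon, C7, bears three hydrogens, one of them named H7, and is joined to the hydroxyl oxygen O1, which bears H1. The carbonyl partner is the ketone methoxyacetone, `COC[C:3](C)=[O:5]`: its carbonyl carbon, C3, is double-bonded to O5, bears a methyl group and a methoxymethyl group, and carries no hydrogen. Both molecules are neutral as drawn, and neither side of the equation shows a formal charge. Methanol gives up two hydrogens from the adjacent atoms C7 and O1, and methoxyacetone receives them at the adjacent atoms C3 and O5 of its carbonyl group. Two bonds to hydrogen break and two form. H7-C7 breaks and H7-C3 forms, which places H7 on the carbonyl carbon. O1-H1 breaks and H1-O5 forms, which places H1 on the carbonyl oxygen. The hydrogen taken from carbon therefore ends on carbon, and the hydrogen taken from oxygen ends on oxygen. C7-O1 rises to a double bond, and C3-O5 drops to a single bond. The products are formaldehyde, `[CH2:7]=[O:1]`, in which C7 now bears two hydrogens and a double bond to O1, and the secondary alcohol `COC[C@H:3](C)[OH:5]`, in which C3 has gained H7 and O5 has gained H1, with a defined configuration drawn at C3. The methoxy group and the methyl group of the ketone stand unchanged on both sides. In this class two molecules meet at the saddle point; level, geometries and harmonic frequencies: B3LYP-D3(BJ)/def2-SVP; ideal gases, 298.15 K, 1 atm each; barriers count from the separated molecules. The Gibbs free energy of activation is the electronic barrier plus the changes in zero-point energy and thermal enthalpy, plus the entropy term, which is minus the temperature times the change in entropy. In electronic energy 22.2 kcal/mol, in free energy 32.2 kcal/mol: this reaction's correction comes to +10.0 kcal/mol. By itself the entropy term is +13.4 kcal/mol: two molecules that moved freely are one unit at the saddle point, and that motion is now vibration. 91 reactions of the class are counted: their median correction is +9.7 kcal/mol, and four of five run from +8.9 kcal/mol to +10.4 kcal/mol; here it lies inside that range. Among these reactions a correction of +9.7 kcal/mol brought the electronic barrier to the one in free energy, within a margin of 0.8 kcal/mol, in at least four cases in five. Here: 31.9 kcal/mol by the sum, 32.2 kcal/mol by the calculation: 0.3 kcal/mol apart, inside the margin. With the geometries unchanged, a better level, ωB97M-V/def2-TZVP, gives this step an electronic barrier of 31.4 kcal/mol.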